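Let me read the drawing: `CC[CH:3]=[N+:2]=[N-:1].CO[C:4]#[CH:7]>>CC[C@@H:3]1[N:2]=[N:1][C:4](OC)=[CH:7]1`. On the left, C3 carries an ethyl group and one hydrogen. Its neighbour N2 holds the formal plus charge, and N1 at the end of the chain holds the formal minus charge. In the other partner, C4 carries a methoxy group through oxygen and C7 carries one hydrogen. C4 and C7 are joined by a triple bond. So each partner brings two ends: C3 and N1 on one side, C7 and C4 on the other.

The step drawn here, read from left to right, is a 1,3-dipolar cycloaddition of a diazo compound to an alkyne.

Now I match the ends on the right of the arrow. C3 is bonded to C7 there. N1 is bonded to C4. C3-C7 forms, and N1-C4 forms. That gives two new bonds. The ring on the right holds five atoms: C3, N2, N1, C4 and C7. The ethyl group stays on C3 and the methoxy group stays on C4. C3-N2 drops to a single bond. C7-C4 is drawn triple on the left and double on the right. N2-N1 is drawn double on both sides. The formal charges of N1 and N2 are gone on the right. That is my inventory, and I commit to it.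

Two terms need fixing now. Here the level is B3LYP-D3(BJ)/def2-SVP in the gas phase, energies are told in electronic energy and a barrier is measured from the complex of the two partners, save where something else is named. By bond order is meant the Wiberg bond order in the IAO basis, by charge the IAO charge.

Where does the transition state lie? In the calculation, the transition state is reached at 25% of the stretch of the path in which the bonds change. The atoms to watch are C3 and C7, then N1 and C4. Once 25% of the stretch of the path in which the bonds change lies behind, the electronic energy at B3LYP-D3(BJ)/def2-SVP in the gas phase has come to 15.5 kcal/mol above the complex of the two partners; C3-C7 measures 2.26 Å (bond order 0.28), N1-C4 measures 2.48 Å (0.20).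

How high is the barrier? The calculation gives a barrier of 15.5 kcal/mol at B3LYP-D3(BJ)/def2-SVP in the gas phase, in electronic energy, above the complex of the two partners. Beside it stands a barrier of 18.0 kcal/mol at ωB97M-V/def2-TZVP//B3LYP-D3(BJ)/def2-SVP in the gas phase, in electronic energy, above the complex of the two partners.

How far have the two forming bonds come at the transition state? At the transition state the two forming bonds stand, on average, at 22% of their change in bond order; under 40% counts as early and over 60% as late, so it is early; the per cent of the stretch measures something else, the place on the way.

Next I look at C3-C7 and N1-C4 once more. Once 99% of the stretch of the path in which the bonds change lies behind, the electronic energy at B3LYP-D3(BJ)/def2-SVP in the gas phase has come to 54.9 kcal/mol below the complex of the two partners; C3-C7 measures 1.52 Å (bond order 1.01), N1-C4 measures 1.56 Å (0.98).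

From the point at 99% of that stretch the energy has 6.7 kcal/mol yet to fall to the minimum at the product end of the path. In the calculation the step has a reaction energy of -61.6 kcal/mol at B3LYP-D3(BJ)/def2-SVP in the gas phase, in electronic energy, between the minima at the two ends of the path.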